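`CO[C:3]1=[C:9](C(F)(F)F)[N:7](C)[C:8](=[O:4])[C:2]1=O`

What happens to this ring when it loses carbon monoxide, and how high is the climb?

Start with what the drawing shows. C3 bears a methoxy group, C9 a trifluoromethyl group and N7 a methyl group, while C8 and C2 each carry a carbonyl oxygen, O4 being the one on C8. C8 sits between N7 and C2. The whole step, with its reacting atoms labelled, is `CO[C:3]1=[C:9](C(F)(F)F)[N:7](C)[C:8](=[O:4])[C:2]1=O>>CO[C:3](/[C:9](C(F)(F)F)=[N:7]/C)=[C:2]=O.[C-:8]#[O+:4]`.

As drawn, from left to right, this step is a loss of carbon monoxide from a pyrrole-2,3-dione to an imidoylketene.

Two bonds break, N7-C8 and C8-C2, and C8 leaves with O4 as carbon monoxide. In the drawn structures, N7-C9 rises to a double bond, C2-C3 rises to a double bond, C8-O4 rises to a triple bond, and C3-C9 drops to a single bond.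

From the structures one would expect the two breaking bonds to differ. The forecaster reasoned that C8-C2 should be weak because it joins two carbonyl carbons with no conjugation across it. The forecaster thought of N7-C8 as an amide bond that the nitrogen lone pair would strengthen. C8-C2 was therefore expected to break before N7-C8. The forecaster expected a single transition state with no intermediate, and it pictured that transition state as central. The forecaster guessed a figure for the barrier as well.

Now let us walk along the path. From here on, unless the sentence names something else, read every energy as electronic energy at B3LYP-D3(BJ)/def2-SVP in the gas phase and every barrier as measured from the minimum at the reactant end of the path. In the same way, charges are IAO charges and bond orders are Wiberg bond orders in the IAO basis.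

Look at N7-C8 and C8-C2 on the way up. At 24% of the stretch of the path in which the bonds change, the electronic energy at B3LYP-D3(BJ)/def2-SVP in the gas phase is 28.1 kcal/mol above the minimum at the reactant end of the path, with N7-C8 at 1.59 Å (bond order 0.89), C8-C2 at 1.87 Å (0.68).

Where does the transition state lie? 64% of the stretch of the path in which the bonds change lies before the transition state. The blind forecast that the transition state would be central does not hold: early or late is judged here by the bond orders: on average the two breaking bonds have come 79% of their way at the transition state (early under 40%, late over 60%), which makes it late; the place on the way, in per cent of the stretch, is a second measure.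

On the barrier, the calculation finds a 48.6 kcal/mol barrier above the minimum at the reactant end of the path, in electronic energy at ωB97M-V/def2-TZVP//B3LYP-D3(BJ)/def2-SVP in the gas phase. Beside it stands a 51.7 kcal/mol barrier above the minimum at the reactant end of the path, in electronic energy at B3LYP-D3(BJ)/def2-SVP in the gas phase. The blind forecast of 34.0 kcal/mol for the barrier in electronic energy above the minimum at the reactant end of the path at B3LYP-D3(BJ)/def2-SVP in the gas phase proved 17.7 kcal/mol too low.

Do N7-C8 and C8-C2 change together or one after the other? The blind forecast that C8-C2 would change before N7-C8 along the path has the numbers leaning in its favour: they put C8-C2 ahead, though not by enough on every measure for a firm call.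

As for the shape of the whole path, the forecast that the path would run in one stage holds: the path runs in one stage.

Past the transition state, N7-C8 and C8-C2 are again the bonds to look at. At 75% of the stretch of the path in which the bonds change, the electronic energy at B3LYP-D3(BJ)/def2-SVP in the gas phase is 51.2 kcal/mol above the minimum at the reactant end of the path, with N7-C8 at 2.32 Å (bond order 0.18), C8-C2 at 2.50 Å (0.11).

The point at 75% of that stretch is not the path's end: its energy stands 6.5 kcal/mol above the minimum at the product end of the path. The calculation gives a reaction energy that comes to 44.7 kcal/mol between the minima at the two ends of the path, in electronic energy at B3LYP-D3(BJ)/def2-SVP in the gas phase. On the same geometries the more reliable ωB97M-V/def2-TZVP gives this step a reaction energy of +35.4 kcal/mol.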